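I start with what is drawn: `N#Cc1cccc([N:9]=[N+:2]=[N-:6])c1.C[C:4](C(=O)C(F)(F)F)=[CH2:5]>>C[C@@:4]1(C(=O)C(F)(F)F)[N:6]=[N:2][N:9](c2cccc(C#N)c2)[CH2:5]1`. C4 carries a methyl group and a trifluoroacetyl group. C5 is a bare methylene end, double-bonded to C4. N9 carries an aryl ring, and that ring has a cyano group meta to N9. N2 sits in the middle of the azide chain with the formal positive charge. N6 is the terminal nitrogen with the formal negative charge.

Now I compare the two sides. Two bonds form: N9-C5 and N6-C4. C5-C4 drops to a single bond. N9-N2 drops to a single bond. I count the product ring: C4, C5, N9, N2, N6. That makes five atoms.

As drawn, from left to right, this step is a 1,3-dipolar cycloaddition of an azide to an alkene.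

What should it cost? The forecaster thought the cyano-bearing aryl group would take electron density from the azide. It reasoned that the trifluoroacetyl group would pull down the empty orbital of the alkene. The forecaster argued that this pairing of two poor partners would blunt the usual acceleration. It judged that the methyl group on C4 would add cost at the new quaternary centre. For the energy released, the forecaster reasoned that two new single bonds would repay the lost pi bond and part of the azide's multiple bonding. It expected the lost conjugation between carbonyl and alkene to temper that gain.

Now I want a number. Here the level is ωB97M-V/def2-TZVP//B3LYP-D3(BJ)/def2-SVP in the gas phase, energies are told in electronic energy and a barrier is measured from the separated molecules, save where something else is named. The calculation finds a 16.5 kcal/mol barrier above the separated molecules, in electronic energy at ωB97M-V/def2-TZVP//B3LYP-D3(BJ)/def2-SVP in the gas phase. As for the height of the saddle point, the blind forecast of 22.0 kcal/mol for the barrier in electronic energy above the separated molecules at ωB97M-V/def2-TZVP//B3LYP-D3(BJ)/def2-SVP in the gas phase lies 5.5 kcal/mol over the calculated value.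

Next question: where do I start counting? The two partners can also sit together as a complex. That start gives a 20.7 kcal/mol barrier above the complex of the two partners, in electronic energy at ωB97M-V/def2-TZVP//B3LYP-D3(BJ)/def2-SVP in the gas phase. Counted from the complex of the two partners the barrier in electronic energy at B3LYP-D3(BJ)/def2-SVP in the gas phase is 6.6 kcal/mol higher than counted from the separated molecules. The depth of the complex is no sharp number here: in a double-zeta basis close partners borrow each other's basis functions, and that lowers both the complex and the transition state by a few kcal/mol against the separated molecules.

I keep the structures fixed now and change the method. The barrier in electronic energy above the separated molecules in the gas phase, always with the saddle point and the minima on both sides as optimised at B3LYP-D3(BJ)/def2-SVP, comes to 10.4 kcal/mol at B3LYP-D3(BJ)/def2-SVP, 17.9 kcal/mol at B3LYP/6-31G(d), 14.4 kcal/mol at ωB97X-D/def2-SVP and 16.5 kcal/mol at ωB97M-V/def2-TZVP. I take two of those steps one at a time. In electronic energy in the gas phase, the change from B3LYP-D3(BJ)/def2-SVP to B3LYP/6-31G(d)//B3LYP-D3(BJ)/def2-SVP raises the barrier, counted from the separated molecules, by 7.5 kcal/mol. Then in electronic energy in the gas phase, the change from B3LYP-D3(BJ)/def2-SVP to ωB97X-D/def2-SVP//B3LYP-D3(BJ)/def2-SVP raises the barrier, counted from the separated molecules, by 4.0 kcal/mol.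

Last, I put a continuum around the molecules. At B3LYP-D3(BJ)/def2-SVP, in electronic energy, a conductor-like polarizable continuum model of acetonitrile in place of the gas phase moves the barrier, counted from the separated molecules, by 0.0 kcal/mol: the two values count as about the same, and at B3LYP-D3(BJ)/def2-SVP, in electronic energy, a conductor-like polarizable continuum model of toluene in place of the gas phase moves the barrier, counted from the separated molecules, by 0.2 kcal/mol: the two values count as about the same. Now the second pair. At B3LYP-D3(BJ)/def2-SVP, in electronic energy, the SMD (solvation model based on density) continuum model of acetonitrile in place of the gas phase lowers the barrier, counted from the separated molecules, by 1.6 kcal/mol, and at B3LYP-D3(BJ)/def2-SVP, in electronic energy, the SMD (solvation model based on density) continuum model of toluene in place of the gas phase lowers the barrier, counted from the separated molecules, by 1.1 kcal/mol.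

Where does the step lead? The calculation reports a reaction energy of -26.7 kcal/mol between the separate, relaxed molecules of the two sides, in electronic energy at ωB97M-V/def2-TZVP//B3LYP-D3(BJ)/def2-SVP in the gas phase. The blind forecast of -30.0 kcal/mol for the reaction energy in electronic energy between the separate, relaxed molecules of the two sides at ωB97M-V/def2-TZVP//B3LYP-D3(BJ)/def2-SVP in the gas phase lies 3.3 kcal/mol under the calculated value. The path has a reaction energy of -21.8 kcal/mol between the minima at the two ends of the path, in electronic energy at ωB97M-V/def2-TZVP//B3LYP-D3(BJ)/def2-SVP in the gas phase. I also have a reaction energy of -16.8 kcal/mol between the minima at the two ends of the path, in electronic energy at B3LYP-D3(BJ)/def2-SVP in the gas phase.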